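`COC(=O)[N-:3]/[N+:9](C)=[N:6]/C.C[C:5]#[CH:7]>>COC(=O)[N:3]1[N:9](C)[N:6](C)[C:5](C)=[CH:7]1`

`COC(=O)[N-:3]/[N+:9](C)=[N:6]/C.FC(F)(F)[C:5]#[CH:7]>>COC(=O)[N:3]1[N:9](C)[N:6](C)[C:5](C(F)(F)F)=[CH:7]1`

The two reactions shown share their class: either one, taken from left to right as drawn, is a 1,3-dipolar cycloaddition of an azimine to an alkyne.

The methyl member and the trifluoromethyl member differ at one position: C5 carries a methyl group in the methyl member and a trifluoromethyl group in the trifluoromethyl member. On the left-hand side of each reaction stand two separate molecules. One is the azimine, an open chain of three nitrogen atoms, N3, N9 and N6. N3 bears the methoxycarbonyl group and a formal negative charge, N9 bears a methyl group and a formal positive charge, and N6, joined to N9 by a double bond, bears its own methyl group. The other molecule is a terminal alkyne with the triple bond C5-C7; C7 carries a hydrogen atom and C5 the varied group. On the right-hand side stands one neutral molecule, a five-membered ring of N3, N9, N6, C5 and C7. Two bonds are present there that the left-hand side lacks: N6-C5 and N3-C7. No bond breaks. N6-N9 drops to a single bond, and C5-C7, triple on the left, is a double bond in the ring. The formal charges on N3 and N9 are gone. The varied group stands directly on C5, an atom whose bonds change: on the left at one end of the triple bond, on the right on the ring carbon bonded to N6 and C7.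

Reaction energies are ranked with their signs, the more negative being the lower, and not ranked at 1.0 kcal/mol or less apart; structures are not part of the comparison: reactants and products are those optimised at B3LYP-D3(BJ)/def2-SVP for both levels; the four reaction energies are electronic energies, computed for the gas phase; either member's reaction energy is a difference between the separate, relaxed molecules of the two sides: right-hand side less left-hand side.

At B3LYP-D3(BJ)/def2-SVP the methyl member shows a reaction energy of -64.9 kcal/mol, the trifluoromethyl member one of -71.1 kcal/mol: a difference of 6.2 kcal/mol, and the trifluoromethyl member lies lower.

At ωB97M-V/def2-TZVP, -63.4 kcal/mol is computed as the reaction energy of the methyl member, -68.9 kcal/mol as that of the trifluoromethyl member, so that the trifluoromethyl member lies 5.5 kcal/mol lower.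

The trifluoromethyl member's reaction energy less the methyl member's equals the energy of an exchange on paper, in which the trifluoromethyl member's reaction runs forwards and the methyl member's backwards.

On going from B3LYP-D3(BJ)/def2-SVP to ωB97M-V/def2-TZVP the reaction energy of the methyl member shifts by +1.5 kcal/mol, the one of the trifluoromethyl member by +2.2 kcal/mol: the difference goes from -6.2 kcal/mol to -5.5 kcal/mol, a change of 0.7 kcal/mol.

For 570 pairs from 377 reactions of the class, a reaction energy shifts by 1.6 kcal/mol in the median, a difference by 1.1 kcal/mol (sizes only); eight in ten differences change by 2.0 kcal/mol at most; ranking is possible at B3LYP-D3(BJ)/def2-SVP for 447 pairs: at ωB97M-V/def2-TZVP the ranking comes out the same in 417, opposite in 1, too close to call in 29; that count includes this pair.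

For a pair of the class that was not counted, carry the difference at B3LYP-D3(BJ)/def2-SVP over unchanged; eight times out of ten the difference at ωB97M-V/def2-TZVP lies within 2.0 kcal/mol of that; the ranking is kept in 417 of 447 ranked pairs; the 1.1 kcal/mol of a difference compares with 1.6 kcal/mol for a reaction energy on its own: larger, though not double; what is measured is the change of level, not the error of either level.

This pair's own difference changes by 0.7 kcal/mol between the two settings, within the rule's 2.0 kcal/mol; and the trifluoromethyl member keeps the lower reaction energy from B3LYP-D3(BJ)/def2-SVP to ωB97M-V/def2-TZVP.

How often such an estimate holds was counted on some computed cases of the class; for further cases it may hold less often.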